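`CCO/[CH:5]=[CH:9]/[CH2:4][B:1](Cl)Cl>>CCO[C@@H:5]([CH:9]=[CH2:4])[B:1](Cl)Cl`

`N#CC/[CH:5]=[CH:9]/[CH2:4][B:1](Cl)Cl>>N#CC[C@H:5]([CH:9]=[CH2:4])[B:1](Cl)Cl`

Read from left to right, both reactions drawn here are of one class: each is a 1,3-borotropic shift of an allylboron compound.

The same frame stands in both the ethoxy member and the cyanomethyl member: B1 carries two chlorine atoms and is bonded to the methylene carbon C4, C4 is singly bonded to C9, and C9 is double-bonded to C5. In both reactions the boron moves from one end of this three-carbon unit to the other. The B1-C5 bond forms and the B1-C4 bond breaks. C4-C9 rises to a double bond, and C9-C5 drops to a single bond. The one group changed is the group on C5. In the ethoxy member it is an ethoxy group, attached through its oxygen; in the cyanomethyl member it is a cyanomethyl group, attached through its methylene carbon. C5 is the atom that takes up the boron, so the changed group sits directly on a reacting atom. Each product has boron, a hydrogen, the changed group and a vinyl group, made up of C9 and C4, all on C5.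

Either member's barrier starts from the reactant at its lowest located minimum; each structure is optimised at B3LYP-D3(BJ)/def2-SVP, and the harmonic frequencies are computed on it at the same level; no lower barrier is named where the two lie within 1.0 kcal/mol; the numbers compared are barriers at B3LYP-D3(BJ)/def2-SVP in the gas phase; a free energy here means 298.15 K and an ideal gas at 1 atm for every molecule.

In electronic energy the barrier is 28.6 kcal/mol for the ethoxy member and 24.7 kcal/mol for the cyanomethyl member: the two lie 3.9 kcal/mol apart, and the cyanomethyl member has the lower barrier.

In free energy the calculation gives 30.7 kcal/mol for the ethoxy member and 26.9 kcal/mol for the cyanomethyl member; the gap is 3.8 kcal/mol, and the lower barrier is the cyanomethyl member's.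

From electronic energy to free energy the ethoxy member's barrier moves by +2.1 kcal/mol and the cyanomethyl member's by +2.2 kcal/mol; the cyanomethyl member's barrier less the ethoxy member's makes a gap of -3.9 kcal/mol before the change and of -3.8 kcal/mol after, a move of 0.1 kcal/mol.

For the 130 pairs counted in this class, which 95 reactions make up, 2.2 kcal/mol is the median size of a barrier's move and 0.5 kcal/mol that of a gap's; eight of ten gaps move by 0.9 kcal/mol or less; where the gap is called in electronic energy, in 88 pairs, the order holds in free energy in 82, turns in none and is too close to call in 6; the count takes in this pair too.

When a further pair of the class is taken up, the gap in free energy is usually found within 0.9 kcal/mol of the gap in electronic energy; against a gap's 0.5 kcal/mol, a barrier's own median move is 2.2 kcal/mol: twice as much or more; these numbers are on the change of the kind of energy alone, not on how true the harmonic treatment is.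

Here the gap moves by 0.1 kcal/mol, which is within the allowance of 0.9 kcal/mol; the order of the two holds, with the cyanomethyl member the lower in electronic energy as in free energy.

How often such an estimate holds was counted on some computed cases of the class; for further cases it may hold less often.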